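`[CH:5]#[N+:6][CH2-:9].CCCC[C:1]#[CH:3]>>CCCC[C:1]1=[CH:3][CH2:9][N:6]=[CH:5]1`

`[CH:5]#[N+:6][CH2-:9].c1ccc(CC[C:1]#[CH:3])cc1>>c1ccc(CC[C:1]2=[CH:3][CH2:9][N:6]=[CH:5]2)cc1`

As drawn, from left to right, either reaction is a 1,3-dipolar cycloaddition of a nitrile ylide to an alkyne.

Common to both reactions is the nitrile ylide `[CH:5]#[N+:6][CH2-:9]`, a chain of three atoms: C5 is a carbon bearing one hydrogen and triple-bonded to the positively charged N6, and C9 is a methylene carbon with the formal negative charge, singly bonded to N6. Also common is the reacting end of the partner, a terminal alkyne in which C3 bears hydrogen and C1 bears a carbon chain. In the propyl member and the benzyl member alike, two bonds form, C5-C1 and C9-C3, and no bond breaks as drawn. C1-C3, a triple bond in the alkyne, is drawn as a double bond in the product.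

The one change lies in the chain on C1. That chain opens with a methylene carbon bonded directly to C1, present in both members. This carbon bears a propyl group in the propyl member and a benzyl group in the benzyl member. The changed group is thus separated by one carbon from C1, an atom that gains a bond. Each product is a neutral five-membered ring of C1, C3, C9, N6 and C5, holding one carbon-carbon double bond and one carbon-nitrogen double bond, with the chain still on C1.

The barriers are given at B3LYP-D3(BJ)/def2-SVP, in the gas phase, all of them; gaps of 1.0 kcal/mol or less are left uncalled; no structure is optimised anew for the other kind of energy: geometries and harmonic frequencies are those of B3LYP-D3(BJ)/def2-SVP; for either member a barrier is the height above the separated molecules; a zero-point-corrected energy holds the electronic energy and the zero-point energy of the harmonic vibrations.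

The barriers in electronic energy are 7.6 kcal/mol for the propyl member and 5.4 kcal/mol for the benzyl member: the benzyl member has the lower barrier, by 2.2 kcal/mol.

In the zero-point-corrected energy the calculation gives 8.6 kcal/mol for the propyl member and 6.7 kcal/mol for the benzyl member; between the two lies a gap of 1.9 kcal/mol, the benzyl member being the lower.

Going from electronic energy to the zero-point-corrected energy, the barrier of the propyl member moves by +1.0 kcal/mol, that of the benzyl member by +1.3 kcal/mol; the gap, the benzyl member's barrier less the propyl member's, goes from -2.2 kcal/mol to -1.9 kcal/mol: a move of 0.3 kcal/mol.

Across 136 counted pairs of 153 reactions in this class, the median size of a barrier's move is 0.9 kcal/mol, that of a gap's move 0.2 kcal/mol; 0.4 kcal/mol or less is the move of eight gaps in ten; the order that is called in electronic energy, in 99 pairs, stands in the zero-point-corrected energy in 94, is turned round in none and is too close to call in 5; this pair is one of those counted.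

If a further pair of this class is in question, the gap in the zero-point-corrected energy is estimated as the gap in electronic energy, plus or minus 0.4 kcal/mol in eight cases of ten; a single barrier is another matter: its median move, 0.9 kcal/mol, is at least twice the gap's, 0.2 kcal/mol; how true the harmonic treatment is lies outside these numbers.

The gap of this pair moves by 0.3 kcal/mol, which lies within the 0.4 kcal/mol that covers eight cases of ten; the benzyl member has the lower barrier in electronic energy and in the zero-point-corrected energy alike: the order holds.

How often such an estimate holds was counted on some computed cases of the class; for further cases it may hold less often.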